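The forecaster had only the two drawn structures, the list of bonds that change, and the level and medium of the calculation to come. It had no energy, no distance and no bond order. The starting material is `C/C(=N\O)[C@@H](C)C=O`, and the labelled form `C/[C:8](=[N:9]\O)[C@@H:4](C)[CH:6]=O` shows the atoms that matter. C4 is the saturated carbon that carries a methyl group and the formyl carbon C6. C8 is the oxime carbon next to it, and N9 is the oxime nitrogen with its hydroxyl group. The product is `C/[CH:4]=[C:8](/C)[N:9](O)[CH:6]=O`. To get there, the formyl group has to leave carbon and land on nitrogen: C4-C6 breaks and C6-N9 forms. In the drawings C4-C8 rises to a double bond and C8-N9 drops to a single bond. The reacting atoms C4, C8, N9 and C6 form a ring of four atoms at the transition state.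

The forecaster pictured the formyl carbon bridging the three-atom unit, partly bonded to both of its ends. It reasoned that the migrating carbon would have to reach across the middle atom, and that both changing bonds would be long and weak at once. No cyclic array of six electrons would be there to help, in the forecaster's view. The forecaster thought that the carbonyl oxygen could take up some of the shifting electron density and so ease the shift a little. The forecaster concluded that the barrier should still be high. The forecaster judged the bond lost and the bond made to be of like strength, and it thought the bridged arrangement would ask the same of both ends. It therefore expected a saddle point midway along the path, with both bonds stretched to one and the same length.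

Now to the calculated geometry. The optimised saddle point has C6-N9 measuring 1.50 Å at the transition state, against C6-N9 measuring 1.36 Å at the product end of the path. On this new bond to nitrogen, the blind forecast of 2.05 Å for C6-N9 at the transition state was 0.55 Å too long. The bond to carbon starts as C4-C6 measuring 1.52 Å at the reactant end of the path, and the saddle point shows C4-C6 measuring 1.99 Å at the transition state. The forecast of 2.05 Å for C4-C6 was 0.06 Å too long, which counts as a hit.

Distances are one way to see how far the shift has come, and bond orders are another. A word on terms: by bond order is meant the Wiberg bond order in the IAO basis, by charge the IAO charge, at B3LYP-D3(BJ)/def2-SVP. In the calculation, C6-N9 has covered 67% of the way to its product bond order at the transition state, while C4-C6 has covered 50% of the way to its product bond order. The computed average is plain: on average the two forming and breaking bonds stand at 59% of their change in bond order. As to where the saddle point lies on the path, the blind forecast that the transition state would be central holds: the saddle point is central.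

What remains is the height of the climb. The convention for the energies: barriers are counted from the minimum at the reactant end of the path; unless something else is named they are given in electronic energy, in the gas phase, at M06-2X/def2-TZVP//B3LYP-D3(BJ)/def2-SVP. The calculation finds a barrier of 48.4 kcal/mol in electronic energy above the minimum at the reactant end of the path at M06-2X/def2-TZVP//B3LYP-D3(BJ)/def2-SVP in the gas phase. Set against that number, the blind forecast of 45.0 kcal/mol for the barrier in electronic energy above the minimum at the reactant end of the path at M06-2X/def2-TZVP//B3LYP-D3(BJ)/def2-SVP in the gas phase was 3.4 kcal/mol too low.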